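What sits next to the reacting atoms? Read it off the reaction as drawn, `CC(C)(C)[C:6]1=[CH:5][C@H:8]2[CH:1]=[CH:3][C@@H:7]1[CH2:4][CH2:9]2>>CC(C)(C)[c:6]1[cH:5][cH:8][cH:1][cH:3][cH:7]1.[CH2:4]=[CH2:9]`: a tert-butyl group stands on C6, and C6 is bonded to C7; on the other side of the ring, C5 carries a hydrogen and is bonded to C8. The step drawn here, read from left to right, is a retro-Diels-Alder loss of an alkene from a bicyclooctadiene to an arene. What is the molecule on the left? You have one bicycle, `CC(C)(C)[C:6]1=[CH:5][C@H:8]2[CH:1]=[CH:3][C@@H:7]1[CH2:4][CH2:9]2`, with C7 and C8 as its two bridgeheads. Three bridges span them: the double bond C5-C6, the double bond C3-C1, and the two methylene carbons C4 and C9. What stands on the right? Two molecules: tert-butylbenzene, `CC(C)(C)[c:6]1[cH:5][cH:8][cH:1][cH:3][cH:7]1`, and ethene, `[CH2:4]=[CH2:9]`. Which bonds are gone? C8-C9 and C7-C4 break, and that cuts the two-carbon bridge away from the bicycle. Which bonds are new? No two atoms that were apart on the left are joined on the right; C4-C9 rises to a double bond, and C6, C5, C8, C1, C3 and C7 make up the benzene ring. What sits at the ends of the two broken bonds? C4 and C9 each carry two hydrogens, and C7 and C8 each carry one. One set of geometries, optimised at B3LYP-D3(BJ)/def2-SVP, serves both levels; each reaction energy is taken between the separate, relaxed molecules of the two sides; the energies are electronic, in the gas phase. For this step the calculation gives a reaction energy of -0.7 kcal/mol at B3LYP-D3(BJ)/def2-SVP and of -6.9 kcal/mol at B3LYP-D3(BJ)/def2-TZVP: a shift of -6.2 kcal/mol. Among the 149 steps counted for this class, the shift has a median of -6.1 kcal/mol, eight of ten from -6.6 kcal/mol to -5.8 kcal/mol; this step is among those counted and lies inside that span. On a further step of the class, the estimate of the reaction energy at B3LYP-D3(BJ)/def2-TZVP is the value at B3LYP-D3(BJ)/def2-SVP less 6.1 kcal/mol, give or take 0.5 kcal/mol (how far that span reaches from its median); what the margin covers is the shift's spread among the counted steps, not the error of either level. This step by the rule: -0.7 kcal/mol less 6.1 kcal/mol comes to -6.8 kcal/mol; the value computed at B3LYP-D3(BJ)/def2-TZVP is -6.9 kcal/mol, 0.1 kcal/mol away, inside the margin. With the geometries unchanged, a better level, ωB97M-V/def2-TZVP, gives this step a reaction energy of +3.1 kcal/mol. In electronic energy the step is therefore uphill, not downhill.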